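All four paths start from the same two molecules and build the same kind of ring. The diene is `C[C:5]([CH:6]=[CH2:1])=[CH2:9]`: C1 and C9 are its two ends, and C5 carries the methyl group. The aldehyde is `c1csc([CH:3]=[O:7])c1`: C3 carries the thiophene ring and is double-bonded to O7. Two bonds form between the partners, and each product holds a new ring of six atoms. Whichever way the ends pair up, the remaining bookkeeping stays the same: C1-C6 drops to a single bond, C5-C9 drops to a single bond, C3-O7 drops to a single bond, and C5-C6 rises to a double bond.

Now the fork. There are two ways to pair the ends. On the para paths C1-C3 and C9-O7 form: `C[C:5]([CH:6]=[CH2:1])=[CH2:9].c1csc([CH:3]=[O:7])c1>>C[C:5]1=[CH:6][CH2:1][C@H:3](c2cccs2)[O:7][CH2:9]1`. The product is `C[C:5]1=[CH:6][CH2:1][C@H:3](c2cccs2)[O:7][CH2:9]1`. On the meta paths C9-C3 and C1-O7 form: `C[C:5]([CH:6]=[CH2:1])=[CH2:9].c1csc([CH:3]=[O:7])c1>>C[C:5]1=[CH:6][CH2:1][O:7][C@H:3](c2cccs2)[CH2:9]1`. That product is `C[C:5]1=[CH:6][CH2:1][O:7][C@H:3](c2cccs2)[CH2:9]1`. Going round the new ring, C3 and C5 are separated by O7 and C9 in the para product and by C9 alone in the meta product. Each pairing then goes by two names, endo and exo, with the same bonds and the same drawn product. At every transition state the reacting atoms form a ring of six atoms.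

Open questions for these notes. How far have the two new bonds come at each transition state? Are the two bonds of a path level with each other? Which of the four paths has the lowest barrier, and what separates endo from exo within a pairing?

By bond order is meant the Wiberg bond order in the IAO basis, at B3LYP-D3(BJ)/def2-SVP. Start with endo para, where the optimised saddle point has C1-C3 at 2.09 Å and C9-O7 at 1.96 Å at the transition state of the endo para path. There, on average the two forming bonds stand at 43% of their change in bond order. Next the exo meta structure, with its other pairing of bonds: it shows C9-C3 at 2.13 Å and C1-O7 at 1.96 Å at the transition state of the exo meta path, and on average the two forming bonds stand at 42% of their change in bond order. Endo meta keeps that pairing and comes with C9-C3 at 2.09 Å and C1-O7 at 1.97 Å at the transition state of the endo meta path, and on average the two forming bonds stand at 43% of their change in bond order. Exo para goes back to the pairing of endo para and has C1-C3 at 2.16 Å and C9-O7 at 1.93 Å at the transition state of the exo para path, and on average the two forming bonds stand at 43% of their change in bond order.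

How high is each saddle point? The level is ωB97M-V/def2-TZVP//B3LYP-D3(BJ)/def2-SVP in the gas phase and the energies are given in electronic energy, unless something else is named; a barrier is counted from the separated molecules. Over the four saddle points, in rising order of the barrier in electronic energy above the separated molecules at ωB97M-V/def2-TZVP//B3LYP-D3(BJ)/def2-SVP in the gas phase: the endo meta path, 25.0 kcal/mol; the endo para path, 28.4 kcal/mol, and the exo meta path, 28.4 kcal/mol, about the same; the exo para path, 30.1 kcal/mol.

Taking the meta pair by itself, the barrier in electronic energy above the separated molecules at ωB97M-V/def2-TZVP//B3LYP-D3(BJ)/def2-SVP in the gas phase of the endo meta path lies 3.4 kcal/mol below that of the exo meta path. The endo meta path is favoured over the exo meta path, of the paths computed. Between the two endo paths, the barrier in electronic energy above the separated molecules at ωB97M-V/def2-TZVP//B3LYP-D3(BJ)/def2-SVP in the gas phase of the endo para path lies 3.4 kcal/mol above that of the endo meta path. Setting exo para beside endo meta, the barrier in electronic energy above the separated molecules at ωB97M-V/def2-TZVP//B3LYP-D3(BJ)/def2-SVP in the gas phase of the exo para path lies 5.1 kcal/mol above that of the endo meta path.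

What about the balance between the two new bonds at each saddle point? On the para side, at the transition state of the endo para path, C1-C3 and C9-O7 are about equally far along. The same question for the exo paths: at the transition state of the exo meta path, C9-C3 and C1-O7 are about equally far along, and at the transition state of the exo para path, C9-O7 and C1-C3 are about equally far along. Synchronicity gives a single figure for each path. Endo para has a synchronicity of 0.98 at the transition state of the endo para path, and exo para has a synchronicity of 0.98 at the transition state of the exo para path. Exo meta has a synchronicity of 0.97 at the transition state of the exo meta path, and endo meta has a synchronicity of 0.95 at the transition state of the endo meta path.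

And where on the way from the partners to the ring do the saddle points stand? The transition state is central in all four paths.

One more question: how do the two drawn products compare, each reached by an endo and an exo path? In rising order of the reaction energy in electronic energy between the separate, relaxed molecules of the two sides at ωB97M-V/def2-TZVP//B3LYP-D3(BJ)/def2-SVP in the gas phase: the endo para path, -23.4 kcal/mol, and the exo para path, -23.4 kcal/mol, and the endo meta path, -23.0 kcal/mol, and the exo meta path, -23.0 kcal/mol, about the same.

A second set of barrier numbers goes into these notes for the meta pair. Exo meta has a barrier of 22.8 kcal/mol in electronic energy above the separated molecules at B3LYP-D3(BJ)/def2-SVP in the gas phase on the exo meta path. Endo meta has a barrier of 19.6 kcal/mol in electronic energy above the separated molecules at B3LYP-D3(BJ)/def2-SVP in the gas phase on the endo meta path.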